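Start with the groups on the reacting atoms, as drawn in `N#C[C:7]1=[C:2](C#N)[C@@:1]2(c3c(F)c(F)c(F)c(F)c3F)[CH:11]=[CH:5][C@@H:9]1[CH2:3][CH2:8]2>>N#C[c:7]1[c:2](C#N)[c:1](-c2c(F)c(F)c(F)c(F)c2F)[cH:11][cH:5][cH:9]1.[CH2:3]=[CH2:8]`: a pentafluorophenyl group on C1, a cyano group on C2 right next to it, a second cyano group on C7, and a single hydrogen on C9. The step drawn here, read from left to right, is a retro-Diels-Alder loss of an alkene from a bicyclooctadiene to an arene.

Reactant, for my own later use: C1 and C9 are the two bridgeheads, and three two-carbon bridges join them. One bridge is C2-C7, a double bond with a cyano group on each carbon; C2 is attached to C1 and C7 to C9. Another is C11-C5, a double bond with one hydrogen on each carbon; C11 is attached to C1 and C5 to C9. The third is the saturated bridge of two methylene groups, C8 on C1 and C3 on C9.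

Two bonds break: C1-C8 and C9-C3. Nothing forms between atoms that were unbonded; every other change sits on a bond already drawn. C3-C8 rises to a double bond, and that pair of carbons leaves as ethene, `C=C`. C1-C2, C1-C11, C7-C9 and C9-C5 are drawn single in the reactant and gain double-bond character. C2-C7 and C5-C11 give up their drawn double bonds and become ring bonds of the arene.

New in `N#C[c:7]1[cH:9][cH:5][cH:11][c:1](-c2c(F)c(F)c(F)c(F)c2F)[c:2]1C#N` is a six-membered arene ring. In it, C1 bears the pentafluorophenyl group, C2 and C7 keep their cyano groups, and C11, C5 and C9 bear one hydrogen each.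

Gas phase, electronic energies, barriers from the reactant at its lowest located minimum; the geometries come from B3LYP-D3(BJ)/def2-SVP. 28.6 kcal/mol at B3LYP-D3(BJ)/def2-SVP, 26.5 kcal/mol at B3LYP-D3(BJ)/def2-TZVP: this step's barrier moves by -2.1 kcal/mol between the two. Among the 78 steps of its class computed alike the median move is -2.5 kcal/mol; between -2.8 kcal/mol and -2.1 kcal/mol lie eight of ten: this step lies at the upper edge of that span. The barrier at B3LYP-D3(BJ)/def2-SVP with the class's median added came within 0.4 kcal/mol of the barrier at B3LYP-D3(BJ)/def2-TZVP in eight of ten or more of these steps: allow for as much on a next step of the class. For this step too the sum came within the allowance: 26.1 kcal/mol, 0.4 kcal/mol from its barrier at B3LYP-D3(BJ)/def2-TZVP. On the same geometries the more reliable ωB97M-V/def2-TZVP gives this step a barrier of 36.2 kcal/mol.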